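`CO[C:6]#[CH:3].C[S:4][OH:9]`

A methoxy group sits on C6 of the alkyne `CO[C:6]#[CH:3]`, and C3, the other end of the triple bond, carries one hydrogen. In the sulfenic acid `C[S:4][OH:9]`, S4 bears a methyl group and is joined to O9, which carries H9. The step as drawn is `CO[C:6]#[CH:3].C[S:4][OH:9]>>CO[C:6](=[CH2:3])[S@@:4](C)=[O:9]`. The step drawn here, read from left to right, is a syn addition of a sulfenic acid to an alkyne over five centres, giving the vinyl sulfoxide. The product `CO[C:6](=[CH2:3])[S@@:4](C)=[O:9]` is a single molecule built from both partners. Two bonds are new on the product side, C3-H9 and C6-S4, and O9-H9 is gone: H9 leaves O9 and passes to C3. C3-C6, a triple bond in the alkyne, is a double bond in the product. C6 now bears both the methoxy group and S4, and C3 has become a methylene end with two hydrogens, the former H9 among them. S4 is bound to C6, to its methyl group and to O9, and it is drawn with a double bond to O9 and as a stereocentre. Only the level of the energy changes: the geometries are those of B3LYP-D3(BJ)/def2-SVP; reaction energies are differences between the separate, relaxed molecules of the two sides; all energies are electronic energies in the gas phase. For this step the calculation gives a reaction energy of -29.4 kcal/mol at B3LYP/def2-SVP and of -35.3 kcal/mol at B3LYP-D3(BJ)/def2-SVP: the reaction energy shifts by -5.9 kcal/mol. In this class, with 289 steps counted, shifts run from -9.7 kcal/mol to -5.6 kcal/mol in eight cases of ten, with a median of -7.2 kcal/mol; this step is among those counted and lies inside that span. For a further step in this class, the class's rule gives its reaction energy at B3LYP-D3(BJ)/def2-SVP as the one at B3LYP/def2-SVP less 7.2 kcal/mol, give or take 2.5 kcal/mol, that span's farthest reach from its median; the margin tells how well the one level can stand in for the other in this class, not how accurate either is. For this step the rule yields -29.4 kcal/mol less 7.2 kcal/mol, that is -36.6 kcal/mol, where B3LYP-D3(BJ)/def2-SVP gives -35.3 kcal/mol, a gap of 1.3 kcal/mol, inside the margin.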